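`COC(=O)[CH:1]=[N+:8]=[N-:3].CCS[CH:4]=[CH2:2]`

The ester group sits on C1, the diazo carbon, which also carries one hydrogen. This group is a carbon bonded to two oxygens, one by a double bond and one bearing a methyl group. C1 is bonded to N8, and N8 to the terminal nitrogen N3. As drawn, N8 carries a formal positive charge and N3 a formal negative charge. In the partner, the ethylthio group sits on C4, a sulfur bearing an ethyl chain. C2 is the methylene end of the double bond C2-C4, and it carries two hydrogens.

The reaction as drawn is `COC(=O)[CH:1]=[N+:8]=[N-:3].CCS[CH:4]=[CH2:2]>>CCS[C@H:4]1[N:3]=[N:8][C@@H:1](C(=O)OC)[CH2:2]1`. The step drawn here, read from left to right, is a 1,3-dipolar cycloaddition of a diazo compound to an alkene.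

Two bonds form: C1-C2 between the ester-bearing carbon and the methylene end, and N3-C4 between the terminal nitrogen and the sulfur-bearing carbon. C1-N8 drops to a single bond. C2-C4 drops to a single bond as well. The product `CCS[C@@H:4]1[CH2:2][C@H:1](C(=O)OC)[N:8]=[N:3]1` is a ring of five atoms, three carbons and two nitrogens. The two nitrogens stand side by side, joined by a double bond, and both are formally neutral. C2 stands between C1 and C4. The ester group stays on C1, and the ethylthio group stays on C4.

The drawing leaves open how high the step climbs, where its transition state lies on the path, and what energy separates the two ends. From here on, the path is followed from the reactant end to the product end. Unless something else is named, an energy here is an electronic energy at B3LYP-D3(BJ)/def2-SVP in the gas phase and a barrier is counted from the complex of the two partners. By bond order is meant the Wiberg bond order in the IAO basis.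

The atoms to watch are C1 and C2 on one side, and N3 and C4 on the other. In the calculation, 4% of the way along the stretch of the path in which the bonds change, the electronic energy at B3LYP-D3(BJ)/def2-SVP in the gas phase lies 12.7 kcal/mol above the complex of the two partners; C1-C2 measures 2.57 Å (bond order 0.07), N3-C4 measures 2.57 Å (0.06).

Where on this stretch does the transition state lie? 39% of the stretch of the path in which the bonds change lies before the transition state. The calculation adds that the two forming bonds have made 37% of their change in bond order at the transition state, on average: by that measure (under 40% early, over 60% late) it is early; where it lies on the way, in per cent of the stretch, is another measure. For this step, along the path the bonds change in one stage.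

How high is that transition state? The calculation gives a 23.8 kcal/mol barrier at B3LYP-D3(BJ)/def2-SVP in the gas phase, in electronic energy, above the complex of the two partners. Beside it stands a 26.6 kcal/mol barrier at ωB97M-V/def2-TZVP//B3LYP-D3(BJ)/def2-SVP in the gas phase, in electronic energy, above the complex of the two partners.

What do C1-C2 and N3-C4 look like on the far side of the saddle point? In the calculation, 98% of the way along the stretch of the path in which the bonds change, the electronic energy at B3LYP-D3(BJ)/def2-SVP in the gas phase lies 11.5 kcal/mol below the complex of the two partners; C1-C2 measures 1.57 Å (bond order 0.96), N3-C4 measures 1.62 Å (0.89). From the point at 98% of that stretch the energy has 6.8 kcal/mol yet to fall to the minimum at the product end of the path. The calculation gives the step a reaction energy of -18.3 kcal/mol at B3LYP-D3(BJ)/def2-SVP in the gas phase, in electronic energy, between the minima at the two ends of the path. With the geometries unchanged, a better level, ωB97M-V/def2-TZVP, gives this step a reaction energy of -26.0 kcal/mol.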